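`CC(C)[C:5]1=[C:11](C)[CH2:1][CH:10]=[CH:9][CH2:3]1>>CC(C)[c:5]1[c:11](C)[cH:1][cH:10][cH:9][cH:3]1.[H][H]`

`C[C:11]1=[C:5](c2ccco2)[CH2:3][CH:9]=[CH:10][CH2:1]1>>C[c:11]1[c:5](-c2ccco2)[cH:3][cH:9][cH:10][cH:1]1.[H][H]`

Each of the two reactions drawn here, read from left to right, is a loss of dihydrogen from a cyclohexa-1,4-diene to an arene.

Both reactants are built on one six-membered carbon ring with two ring double bonds, two ring methylene groups and a methyl group. In the isopropyl member and the 2-furyl member alike, C5 is double-bonded to C11, C11 is bonded to C1, C1 to C10, C10 is double-bonded to C9, C9 is bonded to C3, and C3 closes the ring at C5. The methyl group stands on C11. C1 and C3 are the two methylene carbons, and each gives up one hydrogen: C1-H1 breaks and C3-H3 breaks, while H3-H1 forms. The ring bonds C3-C5, C3-C9, C11-C1 and C1-C10, drawn single in the reactants, gain double-bond character. The one group that is changed is the substituent on C5: an isopropyl group in the isopropyl member, a 2-furyl group in the 2-furyl member. C5 bears no departing hydrogen; it is directly bonded to C3, which loses H3, and the varied group therefore sits next to a carbon that loses a bond. The products are dihydrogen and a benzene ring that carries the methyl group on C11 and the varied group on the neighbouring C5.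

The level B3LYP-D3(BJ)/def2-SVP and the gas phase apply to every barrier here; both members' barriers are counted from the reactant at its lowest located minimum; no structure is optimised anew for the other kind of energy: geometries and harmonic frequencies are those of B3LYP-D3(BJ)/def2-SVP; which barrier is the lower is said only for gaps over 1.0 kcal/mol; the free energies are for 298.15 K, each molecule taken as an ideal gas at 1 atm.

For the isopropyl member the barrier in electronic energy is 44.8 kcal/mol, for the 2-furyl member it is 45.9 kcal/mol: the isopropyl member has the lower barrier, by 1.1 kcal/mol.

In free energy one finds a barrier of 40.7 kcal/mol for the isopropyl member and of 41.8 kcal/mol for the 2-furyl member; the gap is 1.1 kcal/mol, and the lower barrier is the isopropyl member's.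

From electronic energy to free energy the isopropyl member's barrier moves by -4.1 kcal/mol and the 2-furyl member's by -4.1 kcal/mol: taken as the 2-furyl member's barrier less the isopropyl member's, the gap is +1.1 kcal/mol before the change and after, the same to the tenth.

Among 107 counted pairs that 71 reactions of the class form, the median size of a barrier's move is 4.0 kcal/mol, that of a gap's move 0.2 kcal/mol; 0.7 kcal/mol or less is the move of eight gaps in ten; of the 45 pairs whose gap is called in electronic energy, the order in free energy is the same in 43, the reverse in none and too close to call in 2; this pair is one of those counted.

When a further pair of the class is taken up, the gap in electronic energy stands for the gap in free energy, give or take 0.7 kcal/mol in eight cases of ten; a barrier by itself moves by 4.0 kcal/mol in the median, at least twice as far as a gap (0.2 kcal/mol); how true the harmonic treatment is lies outside these numbers.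

The gap of this pair moves by 0.0 kcal/mol, which lies within the 0.7 kcal/mol that covers eight cases of ten; the pair's order holds: the isopropyl member has the lower barrier in electronic energy and in free energy.

How often such an estimate holds was counted on some computed cases of the class; for further cases it may hold less often.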